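Right, what is on the page? I start with the drawing: `C1C[N+:7]([O-:8])=[CH:4]C1.C[C:1](C)=[CH2:6]>>C[C:1]1(C)[O:8][N:7]2CCC[C@@H:4]2[CH2:6]1`. N7 sits in a five-membered ring and carries O8. C4 is the ring carbon double-bonded to N7, and it bears one hydrogen. On the other molecule, C1 carries two methyl groups, and C6 is a bare methylene end. The step drawn here, read from left to right, is a 1,3-dipolar cycloaddition of a nitrone to an alkene. I commit to the bonds: C4-C6 forms and O8-C1 forms. C4-N7 drops to a single bond, and so does C6-C1. The product has a new five-membered ring fused to the old one.

The forecaster reasoned that the two methyl groups raised the alkene orbital that meets the dipole. It expected that to keep the barrier down. It also expected some cost at the new quaternary centre near O8. The forecaster judged that the ring would make this reactant readier than an open-chain one. The forecaster reasoned that trading two pi bonds for two sigma bonds would make the step strongly downhill. It expected the weak nitrogen-oxygen single bond and the quaternary carbon to offset that gain only slightly.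

Now I need energies. Unless the sentence names something else, read every energy as electronic energy at ωB97M-V/def2-TZVP on geometries from B3LYP-D3(BJ)/def2-SVP in the gas phase and every barrier as measured from the separated molecules. The climb to the saddle point comes out as a 13.5 kcal/mol barrier at ωB97M-V/def2-TZVP//B3LYP-D3(BJ)/def2-SVP in the gas phase, in electronic energy, above the separated molecules. The blind forecast of 14.0 kcal/mol for the barrier in electronic energy above the separated molecules at ωB97M-V/def2-TZVP//B3LYP-D3(BJ)/def2-SVP in the gas phase came out 0.5 kcal/mol too high, which counts as a hit.

That is the bare electronic energy, so I move on. Zero-point energy is the vibrational energy that a molecule keeps even at absolute zero. With that term in, I have a 14.9 kcal/mol barrier at ωB97M-V/def2-TZVP//B3LYP-D3(BJ)/def2-SVP in the gas phase, in electronic energy with zero-point energy, above the separated molecules. Going from electronic energy to electronic energy with zero-point energy at B3LYP-D3(BJ)/def2-SVP in the gas phase raises the barrier, counted from the separated molecules, by 1.4 kcal/mol. Enthalpy is my next stop, and I write down a 14.3 kcal/mol barrier at ωB97M-V/def2-TZVP//B3LYP-D3(BJ)/def2-SVP in the gas phase, in enthalpy, above the separated molecules. Going from electronic energy to enthalpy at B3LYP-D3(BJ)/def2-SVP in the gas phase moves the barrier, counted from the separated molecules, by 0.8 kcal/mol: the two values count as about the same. Free energy comes next, as a 27.4 kcal/mol barrier at ωB97M-V/def2-TZVP//B3LYP-D3(BJ)/def2-SVP in the gas phase, in free energy (harmonic, 1 atm), above the separated molecules. Going from electronic energy to free energy (harmonic, 1 atm) at B3LYP-D3(BJ)/def2-SVP in the gas phase raises the barrier, counted from the separated molecules, by 13.9 kcal/mol. I treat the low modes differently and land on a 27.7 kcal/mol barrier at ωB97M-V/def2-TZVP//B3LYP-D3(BJ)/def2-SVP in the gas phase, in free energy (low modes after Grimme, 1 atm), above the separated molecules. A change of standard state leaves me with a 25.5 kcal/mol barrier at ωB97M-V/def2-TZVP//B3LYP-D3(BJ)/def2-SVP in the gas phase, in free energy (harmonic, 1 M), above the separated molecules. With both changes I hold a 25.8 kcal/mol barrier at ωB97M-V/def2-TZVP//B3LYP-D3(BJ)/def2-SVP in the gas phase, in free energy (low modes after Grimme, 1 M), above the separated molecules.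

Now I keep the structures and change the method. With the saddle point and the minima on both sides kept as optimised at B3LYP-D3(BJ)/def2-SVP, the barrier in electronic energy above the separated molecules in the gas phase comes to 8.2 kcal/mol at B3LYP-D3(BJ)/def2-SVP, 7.1 kcal/mol at PBE0-D3(BJ)/def2-SVP, 11.9 kcal/mol at PBE0-D3(BJ)/def2-TZVP, 13.7 kcal/mol at ωB97X-D/6-311+G(d,p) and 13.5 kcal/mol at ωB97M-V/def2-TZVP. I take the shifts one at a time. With B3LYP-D3(BJ)/def2-SVP as the reference, PBE0-D3(BJ)/def2-SVP//B3LYP-D3(BJ)/def2-SVP gives a barrier, counted from the separated molecules, that is 1.1 kcal/mol lower, in electronic energy in the gas phase. With B3LYP-D3(BJ)/def2-SVP as the reference, PBE0-D3(BJ)/def2-TZVP//B3LYP-D3(BJ)/def2-SVP gives a barrier, counted from the separated molecules, that is 3.7 kcal/mol higher, in electronic energy in the gas phase. With B3LYP-D3(BJ)/def2-SVP as the reference, ωB97X-D/6-311+G(d,p)//B3LYP-D3(BJ)/def2-SVP gives a barrier, counted from the separated molecules, that is 5.5 kcal/mol higher, in electronic energy in the gas phase.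

Where does the step lead? The path ends with a -25.0 kcal/mol reaction energy at ωB97M-V/def2-TZVP//B3LYP-D3(BJ)/def2-SVP in the gas phase, in electronic energy, between the minima at the two ends of the path. I also note a -18.3 kcal/mol reaction energy at B3LYP-D3(BJ)/def2-SVP in the gas phase, in electronic energy, between the minima at the two ends of the path. I write down a -34.9 kcal/mol reaction energy at ωB97M-V/def2-TZVP//B3LYP-D3(BJ)/def2-SVP in the gas phase, in electronic energy, between the separate, relaxed molecules of the two sides. The blind forecast of -30.0 kcal/mol for the reaction energy in electronic energy between the separate, relaxed molecules of the two sides at ωB97M-V/def2-TZVP//B3LYP-D3(BJ)/def2-SVP in the gas phase came out 4.9 kcal/mol too high.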